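`[CH:8]#[N+:5][NH-:9].COC(C[C:1]#[CH:4])OC`

Hydrogen is the only substituent on C8, N9 and C4 in the reaction `[CH:8]#[N+:5][NH-:9].COC(C[C:1]#[CH:4])OC>>COC(C[c:1]1[cH:8][n:5][nH:9][cH:4]1)OC`, while C1 carries a methylene group that leads on to a carbon with two methoxy groups. N5 bears the formal positive charge of the left-hand partner, and N9 bears the formal negative charge. Two bonds form, C8-C1 and N9-C4, and the reacting atoms form a ring of five atoms at the transition state. The product ring then holds C1, C8, N5, N9 and C4, with the methylene group still on C1. As drawn, from left to right, this step is a 1,3-dipolar cycloaddition of a nitrile imine to an alkyne.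

From the structures one would expect the dipole to be reactive and strongly distorted. The forecaster reasoned that an alkyne would be a poorer partner than an alkene because bending its linear unit would cost more distortion. It reasoned that no solvent or entropy term would inflate the barrier. The forecaster reasoned that the reaction energy would be dominated by turning a pi bond of the alkyne and the weak pi system of the dipole into two strong new bonds, and by the stabilisation of the new ring. It expected the step to release energy.

Energies are given in electronic energy at ωB97M-V/def2-TZVP//B3LYP-D3(BJ)/def2-SVP in the gas phase and a barrier is counted from the separated molecules, unless something else is named. The calculation gives the saddle point a barrier of 8.9 kcal/mol in electronic energy above the separated molecules at ωB97M-V/def2-TZVP//B3LYP-D3(BJ)/def2-SVP in the gas phase. The blind forecast of 12.0 kcal/mol for the barrier in electronic energy above the separated molecules at ωB97M-V/def2-TZVP//B3LYP-D3(BJ)/def2-SVP in the gas phase turned out 3.1 kcal/mol too high.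

Zero-point energy is the vibrational energy that a molecule keeps in its lowest vibrational state. With that term included, the saddle point has a barrier of 10.2 kcal/mol in electronic energy with zero-point energy above the separated molecules at ωB97M-V/def2-TZVP//B3LYP-D3(BJ)/def2-SVP in the gas phase. Enthalpy brings a barrier of 9.6 kcal/mol in enthalpy above the separated molecules at ωB97M-V/def2-TZVP//B3LYP-D3(BJ)/def2-SVP in the gas phase. Free energy comes next, with a barrier of 21.6 kcal/mol in free energy (harmonic, 1 atm) above the separated molecules at ωB97M-V/def2-TZVP//B3LYP-D3(BJ)/def2-SVP in the gas phase. A different handling of the low modes gives a barrier of 22.2 kcal/mol in free energy (low modes after Grimme, 1 atm) above the separated molecules at ωB97M-V/def2-TZVP//B3LYP-D3(BJ)/def2-SVP in the gas phase. The last choice is the standard state, which brings a barrier of 19.7 kcal/mol in free energy (harmonic, 1 M) above the separated molecules at ωB97M-V/def2-TZVP//B3LYP-D3(BJ)/def2-SVP in the gas phase and a barrier of 20.3 kcal/mol in free energy (low modes after Grimme, 1 M) above the separated molecules at ωB97M-V/def2-TZVP//B3LYP-D3(BJ)/def2-SVP in the gas phase.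

The same geometries also serve for other levels of theory. The barrier in electronic energy above the separated molecules in the gas phase, always with the saddle point and the minima on both sides as optimised at B3LYP-D3(BJ)/def2-SVP, comes to 5.5 kcal/mol at B3LYP-D3(BJ)/def2-SVP, 8.0 kcal/mol at M06-2X/6-311+G(d,p), 5.1 kcal/mol at PBE0-D3(BJ)/def2-SVP and 8.9 kcal/mol at ωB97M-V/def2-TZVP. Set against the geometry's own level, in electronic energy in the gas phase, the change from B3LYP-D3(BJ)/def2-SVP to M06-2X/6-311+G(d,p)//B3LYP-D3(BJ)/def2-SVP raises the barrier, counted from the separated molecules, by 2.5 kcal/mol. In the parallel comparison, in electronic energy in the gas phase, the change from B3LYP-D3(BJ)/def2-SVP to PBE0-D3(BJ)/def2-SVP//B3LYP-D3(BJ)/def2-SVP moves the barrier, counted from the separated molecules, by 0.4 kcal/mol: the two values count as about the same.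

Continuum solvent models come last. Going from the gas phase to a conductor-like polarizable continuum model of acetonitrile at B3LYP-D3(BJ)/def2-SVP, in electronic energy, raises the barrier, counted from the separated molecules, by 3.6 kcal/mol, and going from the gas phase to the SMD (solvation model based on density) continuum model of acetonitrile at B3LYP-D3(BJ)/def2-SVP, in electronic energy, raises the barrier, counted from the separated molecules, by 2.7 kcal/mol. The second solvent comes next: going from the gas phase to a conductor-like polarizable continuum model of toluene at B3LYP-D3(BJ)/def2-SVP, in electronic energy, raises the barrier, counted from the separated molecules, by 2.0 kcal/mol, and going from the gas phase to the SMD (solvation model based on density) continuum model of toluene at B3LYP-D3(BJ)/def2-SVP, in electronic energy, raises the barrier, counted from the separated molecules, by 1.2 kcal/mol.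

The path shows a reaction energy that comes to -104.8 kcal/mol in electronic energy between the minima at the two ends of the path at ωB97M-V/def2-TZVP//B3LYP-D3(BJ)/def2-SVP in the gas phase. The step has a reaction energy that comes to -101.7 kcal/mol in electronic energy between the minima at the two ends of the path at B3LYP-D3(BJ)/def2-SVP in the gas phase. The two sides have a reaction energy that comes to -110.8 kcal/mol in electronic energy between the separate, relaxed molecules of the two sides at ωB97M-V/def2-TZVP//B3LYP-D3(BJ)/def2-SVP in the gas phase. The blind forecast of -80.0 kcal/mol for the reaction energy in electronic energy between the separate, relaxed molecules of the two sides at ωB97M-V/def2-TZVP//B3LYP-D3(BJ)/def2-SVP in the gas phase turned out 30.8 kcal/mol too high.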